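The first thought on seeing the two structures is to read them side by side: `CC(C)/[CH:5]=[CH:1]\[CH2:3][O:9][C:7](C(F)(F)F)=[NH:6]>>CC(C)[C@H:5]([CH:1]=[CH2:3])[NH:6][C:7](C(F)(F)F)=[O:9]`. The step drawn here, read from left to right, is a [3,3]-sigmatropic rearrangement of an allylic imidate to an amide (the Overman type). On the left, O9 links C7 to C3, N6 is double-bonded to C7, and C1 is double-bonded to C5, which carries the isopropyl group. C7 also carries the trifluoromethyl group. On the right, N6 is bonded to both C5 and C7, O9 is the carbonyl oxygen of the amide, and the double bond lies between C1 and C3. The isopropyl group stays on C5 and the trifluoromethyl group stays on C7. As drawn, N6-C5 forms and O9-C3 breaks. In the same step C7-O9 rises to a double bond and C3-C1 rises to a double bond, while N6-C7 drops to a single bond and C1-C5 drops to a single bond. The reacting atoms form a ring of six atoms.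

The forecaster reasoned that the step would trade a carbon-nitrogen double bond and a carbon-oxygen single bond for a strong carbonyl and a carbon-nitrogen single bond. It argued that the amide would be strongly stabilized and that the driving force would be large. The forecaster reasoned that the trifluoromethyl group would withdraw electrons from C7 and would weaken O9-C3. It thought that the same group would make N6 a poorer nucleophile. The forecaster expected bond breaking to lead. At the transition state O9-C3 should be well stretched, and N6-C5 should still be long. The forecaster judged that the trifluoromethyl group would lower the barrier on balance. It expected the forming bond at a secondary carbon to add to the barrier. The forecaster judged the free energy barrier of a thermal pericyclic step in the gas phase from these effects. The forecaster concluded that the transition state would be central because the driving force would be large and bond breaking would lead.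

The calculation now takes these questions in turn. Unless something else is named, an energy here is a free energy (harmonic, 1 M) at ωB97M-V/def2-TZVP on geometries from B3LYP-D3(BJ)/def2-SVP in the gas phase and a barrier is counted from the reactant at its lowest located minimum. The overall balance of the step comes to a -17.2 kcal/mol reaction energy in free energy (harmonic, 1 M) between the reactant and the product, each at its lowest located minimum at ωB97M-V/def2-TZVP//B3LYP-D3(BJ)/def2-SVP in the gas phase. With a continuum around the molecule, the barrier, counted from the reactant at its lowest located minimum, falls by 2.8 kcal/mol on the way from the gas phase into the SMD (solvation model based on density) continuum model of acetonitrile, at B3LYP-D3(BJ)/def2-SVP, in electronic energy. With a second continuum, the barrier, counted from the reactant at its lowest located minimum, falls by 1.1 kcal/mol on the way from the gas phase into the SMD (solvation model based on density) continuum model of toluene, at B3LYP-D3(BJ)/def2-SVP, in electronic energy. Level after level on the same structures (the saddle point and the minima on both sides, from B3LYP-D3(BJ)/def2-SVP), the barrier in free energy (harmonic, 1 M) above the reactant at its lowest located minimum in the gas phase reads 32.2 kcal/mol at B3LYP-D3(BJ)/def2-SVP, 36.6 kcal/mol at B3LYP/6-31G(d), 39.0 kcal/mol at M06-2X/6-311+G(d,p), 36.7 kcal/mol at PBE0-D3(BJ)/def2-SVP and 38.3 kcal/mol at ωB97M-V/def2-TZVP. The blind forecast of 26.5 kcal/mol for the barrier in free energy (harmonic, 1 M) above the reactant at its lowest located minimum at ωB97M-V/def2-TZVP//B3LYP-D3(BJ)/def2-SVP in the gas phase proved 11.8 kcal/mol too low.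

Next comes the geometry. At the saddle point the six atoms of the ring lie roughly as in the chair form of cyclohexane. The carbon-oxygen bond that breaks enters with O9-C3 measuring 1.46 Å at the reactant end of the path, and the optimised structure then has O9-C3 measuring 2.02 Å at the transition state. The forecast of 1.98 Å for O9-C3 proved 0.04 Å too short, which counts as a hit. The carbon-nitrogen bond that forms ends up as N6-C5 measuring 1.46 Å at the product end of the path, and the transition state carries N6-C5 measuring 2.27 Å at the transition state. The forecast of 2.12 Å for N6-C5 proved 0.15 Å too short, which counts as a hit.

The electron distribution gives a second view of the same structure: bond orders are Wiberg bond orders in the IAO basis and charges are IAO charges, at B3LYP-D3(BJ)/def2-SVP. The forming and breaking bonds carry an N6-C5 bond order of 0.27 at the transition state and an O9-C3 bond order of 0.34. Around C7 the structure shows a C7-O9 bond order of 1.40 beside an N6-C7 bond order of 1.55. Between the allyl carbons it shows a C3-C1 bond order of 1.46 beside a C1-C5 bond order of 1.46. For the carbon that receives the nitrogen, the path opens with C5 with a charge of -0.11 e at the reactant end of the path and reaches C5 with a charge of 0.01 e at the transition state. For the oxygen that leaves C3, the path opens with O9 with a charge of -0.36 e at the reactant end of the path and reaches O9 with a charge of -0.44 e at the transition state.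

How far have the two drawn bonds come at the saddle point? O9-C3 stands at 62% of its change in bond order, and N6-C5 stands at 28% of its change in bond order. On average the two forming and breaking bonds stand at 45% of their change in bond order, with a synchronicity of 0.63 at the transition state. At the transition state, O9-C3 is further along than N6-C5. Along the path O9-C3 changes before N6-C5, and the path runs in one stage. The blind forecast that the transition state would be central holds: the saddle point is central.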